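Look at what you can read off the reacting atoms in `[Cl:3][C:8][Cl:9].CC(C)(C1CCC1)[C:6]#[CH:5]>>CC(C)(C1CCC1)[C:6]1=[CH:5][C@:8]1([Cl:3])[Cl:9]`: C8 carries two chlorines, Cl3 and Cl9, and nothing else; C5 carries one hydrogen; C6 carries a carbon that bears two methyl groups and a cyclobutyl ring. The step drawn here, read from left to right, is an addition of a singlet carbene to an alkyne (a cyclopropene forms). What are the two molecules on the left? One is dichlorocarbene, `[Cl:3][C:8][Cl:9]`, a single carbon C8 with its two chlorines. The other is `[CH:5]#[C:6]C(C)(C)C1CCC1`, a terminal alkyne: C5 is its end carbon, and C6 is the inner carbon of the triple bond. And on the right? You find one molecule, `CC(C)([C:6]1=[CH:5][C:8]1([Cl:3])[Cl:9])C1CCC1`, with a three-membered ring. Which bonds are new there? Two form, C8-C5 and C8-C6. Is any bond gone? No bonded pair of atoms on the left comes apart. C5-C6 is a triple bond on the left and a double bond on the right. C8 is the saturated ring carbon, and C5 and C6 are the two ends of that double bond. The comparison is of electronic energies in the gas phase; each reaction energy is taken between the separate, relaxed molecules of the two sides; both levels are run on one set of geometries, from B3LYP-D3(BJ)/def2-SVP. This step's reaction energy reads -75.7 kcal/mol at B3LYP-D3(BJ)/def2-SVP and -65.7 kcal/mol at B3LYP-D3(BJ)/def2-TZVP; that is a shift of +10.0 kcal/mol. In this class, with 239 steps counted, shifts run from +6.8 kcal/mol to +9.2 kcal/mol in eight cases of ten, with a median of +8.1 kcal/mol; among those counted, this step lies over that span. As to a further step of the class, add 8.1 kcal/mol to its reaction energy at B3LYP-D3(BJ)/def2-SVP to estimate the one at B3LYP-D3(BJ)/def2-TZVP, with a margin of 1.3 kcal/mol, that span's farthest reach from its median; the margin tells how well the one level can stand in for the other in this class, not how accurate either is. Worked on this step, -75.7 kcal/mol plus 8.1 kcal/mol makes -67.6 kcal/mol; the value computed at B3LYP-D3(BJ)/def2-TZVP is -65.7 kcal/mol, 1.9 kcal/mol away, outside the margin.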